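What do people mean by "the barrier" of this fluorodiene and aldehyde reaction, when one saddle point seems to carry several different numbers?

Look at the drawing first: `F[C:7]([CH:4]=[CH2:8])=[CH2:6].Fc1cccc(C[CH:9]=[O:3])c1>>Fc1cccc(C[C@@H:9]2[CH2:8][CH:4]=[C:7](F)[CH2:6][O:3]2)c1`. The fluorine sits on C7, an inner carbon of the diene, and C7 is bonded to the terminal methylene C6. The other end of the diene is the methylene C8, bonded to C4, which carries one hydrogen. In the aldehyde, C9 bears O3, a hydrogen and a methylene group linked to a fluorinated benzene ring. Two bonds form, C8-C9 and C6-O3, and they close a six-membered ring in the product. C9-O3, C4-C8 and C6-C7 drop to single bonds, and C4-C7 rises to a double bond.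

The step drawn here, read from left to right, is a hetero-Diels-Alder reaction of a diene with a heterodienophile.

The forecaster reasoned that the remote aryl group would leave the carbonyl weakly polarised. It concluded that an uncatalysed thermal reaction of this aldehyde should be slow. The forecaster argued that two pi bonds would be traded for two new single bonds. It expected a downhill step, but it reasoned that the strong carbonyl pi bond would make the gain less than in an all-carbon case.

Now we need a common footing for the energies: the setting, unless another is named: electronic energy, ωB97M-V/def2-TZVP//B3LYP-D3(BJ)/def2-SVP, the gas phase, with a barrier measured from the separated molecules. The calculation finds a 28.2 kcal/mol barrier at ωB97M-V/def2-TZVP//B3LYP-D3(BJ)/def2-SVP in the gas phase, in electronic energy, above the separated molecules. About that height, the blind forecast of 27.0 kcal/mol for the barrier in electronic energy above the separated molecules at ωB97M-V/def2-TZVP//B3LYP-D3(BJ)/def2-SVP in the gas phase turned out 1.2 kcal/mol too low, which counts as a hit.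

From here, keep the saddle point and change the kind of energy. Zero-point energy comes next, with a 30.2 kcal/mol barrier at ωB97M-V/def2-TZVP//B3LYP-D3(BJ)/def2-SVP in the gas phase, in electronic energy with zero-point energy, above the separated molecules. Enthalpy brings a 29.1 kcal/mol barrier at ωB97M-V/def2-TZVP//B3LYP-D3(BJ)/def2-SVP in the gas phase, in enthalpy, above the separated molecules. Free energy places the same saddle point at a 44.4 kcal/mol barrier at ωB97M-V/def2-TZVP//B3LYP-D3(BJ)/def2-SVP in the gas phase, in free energy (harmonic, 1 atm), above the separated molecules.

The treatment of low modes after Grimme places the entropy of each vibration between that of a harmonic oscillator and that of a free rotor, closer to the rotor the softer the vibration, and keeps zero-point energy and enthalpy harmonic. With that treatment, the saddle point stands at a 44.7 kcal/mol barrier at ωB97M-V/def2-TZVP//B3LYP-D3(BJ)/def2-SVP in the gas phase, in free energy (low modes after Grimme, 1 atm), above the separated molecules. The standard state is the last choice of this kind: the harmonic treatment offers a 42.5 kcal/mol barrier at ωB97M-V/def2-TZVP//B3LYP-D3(BJ)/def2-SVP in the gas phase, in free energy (harmonic, 1 M), above the separated molecules, and the low-mode treatment offers a 42.8 kcal/mol barrier at ωB97M-V/def2-TZVP//B3LYP-D3(BJ)/def2-SVP in the gas phase, in free energy (low modes after Grimme, 1 M), above the separated molecules.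

Turning to the method, the barrier in electronic energy above the separated molecules in the gas phase, always with the saddle point and the minima on both sides as optimised at B3LYP-D3(BJ)/def2-SVP, comes to 21.7 kcal/mol at B3LYP-D3(BJ)/def2-SVP, 20.7 kcal/mol at B3LYP-D3(BJ)/6-31G(d), 27.3 kcal/mol at ωB97X-D/6-311+G(d,p), 25.1 kcal/mol at ωB97X-D/def2-SVP and 28.2 kcal/mol at ωB97M-V/def2-TZVP. In electronic energy in the gas phase, the change from B3LYP-D3(BJ)/def2-SVP to ωB97X-D/def2-SVP//B3LYP-D3(BJ)/def2-SVP raises the barrier, counted from the separated molecules, by 3.4 kcal/mol. In electronic energy in the gas phase, the change from B3LYP-D3(BJ)/def2-SVP to ωB97X-D/6-311+G(d,p)//B3LYP-D3(BJ)/def2-SVP raises the barrier, counted from the separated molecules, by 5.6 kcal/mol.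

Last comes where the step leads. The path ends with a reaction energy of -25.8 kcal/mol at ωB97M-V/def2-TZVP//B3LYP-D3(BJ)/def2-SVP in the gas phase, in electronic energy, between the minima at the two ends of the path. The geometry's own method gives a reaction energy of -24.3 kcal/mol at B3LYP-D3(BJ)/def2-SVP in the gas phase, in electronic energy, between the minima at the two ends of the path. The separated molecules give a reaction energy of -27.0 kcal/mol at ωB97M-V/def2-TZVP//B3LYP-D3(BJ)/def2-SVP in the gas phase, in electronic energy, between the separate, relaxed molecules of the two sides. The blind forecast of -24.0 kcal/mol for the reaction energy in electronic energy between the separate, relaxed molecules of the two sides at ωB97M-V/def2-TZVP//B3LYP-D3(BJ)/def2-SVP in the gas phase turned out 3.0 kcal/mol too high.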